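Question: which bonds does this step change, and what can be said of its reaction energy? On the left of `CC(=O)OC[c:8]1[n:9][n:2](C)[c:3](=O)[o:1]1>>CC(=O)OC[C:8]#[N+:9][N-:2]C.O=[C:3]=[O:1]`, C8 carries a methylene group that bears an acetate ester, N2 carries a methyl group, and C3 carries a carbonyl oxygen outside the ring. The step drawn here, read from left to right, is a loss of carbon dioxide from a 1,3,4-oxadiazol-2(3H)-one to a nitrile imine. The reactant `CC(=O)OC[c:8]1[n:9][n:2](C)[c:3](=O)[o:1]1` is one neutral molecule whose ring has five atoms. The product side holds two molecules. One of them, `C[N-:2][N+:9]#[C:8]COC(C)=O`, is an open chain in which N9 carries a formal positive charge and N2 a formal negative charge. The two formal charges cancel within that molecule. The other, `O=[C:3]=[O:1]`, is carbon dioxide, and it takes C3 and O1 out of the ring. Two bonds break: C8-O1 and N2-C3. No pair of atoms that is apart on the left is bonded on the right, so the step forms no new bond. C3 stands between O1 and N2 in the ring; it stays bonded to O1 and parts from N2, while O1 parts from C8. C3-O1 rises to a double bond. C8-N9, a double bond in the ring, rises to a triple bond. A single level serves throughout, B3LYP-D3(BJ)/def2-SVP in the gas phase, for geometries and harmonic frequencies too; each reaction energy is the difference between the separate, relaxed molecules of the two sides: what the product side has, less what the reactant side has; the class is one in which one molecule becomes two; each species counts as an ideal gas at 1 atm, 298.15 K. This step's reaction energy: 45.5 kcal/mol in electronic energy, 30.7 kcal/mol in free energy; the correction is -14.8 kcal/mol. By itself the entropy term is -12.0 kcal/mol: each of the two products has translation and rotation of its own, where the one reactant had a single share; the rest of the correction, -2.8 kcal/mol, is zero-point energy and thermal enthalpy. Whatever the class, over 8,144 computed steps in which one molecule becomes two, the largest with 24 non-hydrogen atoms, the corrections have their median at -15.1 kcal/mol; -17.1 kcal/mol to -13.3 kcal/mol holds four in five; for a similar step of a class not counted here: take 15.1 kcal/mol off its electronic reaction energy; margin 2.0 kcal/mol. That margin comes from the steps counted, most of which lose a small molecule, and does not hold for every class: many steps that split a molecule take off about 18 kcal/mol. Within the class, over 111 counted steps, the correction has its median at -16.4 kcal/mol; -16.9 kcal/mol to -15.7 kcal/mol holds four of five; this step lies over that range. The reaction energy in free energy of a further step of this class is estimated by its electronic reaction energy less 16.4 kcal/mol, the margin being 0.7 kcal/mol, that range's farthest reach from its median; it is the correction's spread that the margin measures: how accurate the reaction energy is at this level is another matter. This step by the coarser rule: 30.4 kcal/mol, against 30.7 kcal/mol from the calculation, a gap of 0.3 kcal/mol, inside that rule's margin of 2.0 kcal/mol. Worked with the class's median, 45.5 kcal/mol less 16.4 kcal/mol comes to 29.1 kcal/mol, 1.6 kcal/mol from the computed 30.7 kcal/mol, outside the class's margin of 0.7 kcal/mol; here the coarser rule comes nearer.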